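`C=C[C:8]#[N+:1][O-:5].CC[C:6](C(=O)OC)=[CH2:2]`

Begin with the ring of atoms in which the bonds change: at the transition state of this step, five reacting atoms, C8, N1, O5, C2 and C6, stand in a ring. Where do they come from? Here is the reaction as drawn: `C=C[C:8]#[N+:1][O-:5].CC[C:6](C(=O)OC)=[CH2:2]>>C=C[C:8]1=[N:1][O:5][CH2:2][C@@:6]1(CC)C(=O)OC`. On the left you see a chain of three atoms, C8, N1 and O5, with a triple bond from C8 to N1, a positive charge on N1 and a negative charge on O5. C8 also carries a vinyl group. Beside this chain stands an alkene: C2 is its methylene end, and C6 bears an ethyl group and a methyl ester.

What has to happen to turn these two partners into the product? Read the product ring from C8 round: C8 is doubly bonded to N1, N1 is joined to O5, O5 to C2, C2 to C6, and C6 to C8. You have a ring of five atoms, and it gives you the orientation of the partners: the oxygen end of the chain meets the methylene end of the alkene, and the carbon end of the chain meets the carbon with the ethyl group and the ester.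

Which bonds are new? C8-C6 forms and O5-C2 forms. And the bonds already there? C8-N1 drops to a double bond, and C6-C2 drops to a single bond, while N1-O5 is drawn single on both sides. Count the pi bonds among the reacting atoms: three on the left, one on the right, with two new single bonds in their place. The formal charges on N1 and O5 are gone in the product. C6 ends up as a ring carbon with four different groups on it: C8, C2, the ethyl group and the ester. The vinyl group, the ethyl group and the ester are drawn the same on both sides. All of this happens in one step, and at the transition state the ester's carbonyl group lies s-trans to the reacting double bond of the alkene.

How high is the barrier? No structure was relaxed in a solvent: each number there rests on single points at the gas-phase geometries and is set against the gas phase; energies are electronic, at B3LYP-D3(BJ)/def2-SVP, the barrier counted from the complex of the two partners; 0.5 kcal/mol or less counts as about the same. The calculation gives this step a barrier of 15.4 kcal/mol in the gas phase. In acetonitrile the conductor-like model raises the barrier by 0.4 kcal/mol and SMD raises it by 0.5 kcal/mol: both count as about the same as in the gas phase. In toluene the conductor-like model raises the barrier by 0.2 kcal/mol and SMD raises it by 0.6 kcal/mol: the first counts as about the same as in the gas phase. Acetonitrile and toluene leave the barrier about where the other does, 0.2 kcal/mol apart, both in the conductor-like model. The charges are IAO charges. The labelled atoms are C8, N1 and O5 of the chain and C6 and C2 of the alkene, and at them C8-C6 and O5-C2 form, C8-N1 drops to a double bond and C6-C2 drops to a single bond. At the transition state the labelled atoms bear 0.14 e less charge, signs aside, than at the reactant end of the path. Take 100 steps computed alike whose labelled atoms bear over 0.10 e less charge, signs aside, at the transition state: acetonitrile in the conductor-like model lowers the barrier in 31 of them, leaves it about the same in 37 and raises it in 32; this step is among the 37 with about the same barrier; in SMD acetonitrile leaves this step's barrier about the same.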